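`CC[O-:3].C#C[CH2:9][N+:2](C)(C)C`

Two bonds have to change in this step: O3-C9 forms and C9-N2 breaks, as the drawing shows: `CC[O-:3].C#C[CH2:9][N+:2](C)(C)C>>C#C[CH2:9][O:3]CC.C[N:2](C)C`.

On the left, O3 is the oxygen of the ethoxide `CC[O-:3]`, and it carries the negative charge. Its partner `C#C[CH2:9][N+:2](C)(C)C` carries the positive charge on N2, and N2 holds three methyl groups and the methylene carbon C9. C9 is joined on its other side to the alkyne, whose triple bond is drawn on both sides of the arrow. The ethyl group on O3 and the three methyl groups on N2 keep all their bonds as drawn. On the right, O3 is joined to C9 and to the ethyl group in the ether `C#C[CH2:9][O:3]CC`, and N2 stands with its three methyl groups in the amine `C[N:2](C)C`. Both molecules on the right are neutral as drawn. C9 is the one carbon whose bonds change: it is bound to N2 on the left and to O3 on the right.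

The step drawn here, read from left to right, is a bimolecular nucleophilic substitution at an onium salt by an anion.

Two conventions apply to the numbers from here on. The setting, unless another is named: electronic energy, B3LYP-D3(BJ)/ma-def2-SVP (with p functions on hydrogen), a conductor-like polarizable continuum model of acetonitrile, with a barrier measured from the complex of the two partners; the geometries were optimised in that medium too. Also, by bond order is meant the Wiberg bond order in the IAO basis.

For each changing bond, two readings are enough: its length and its bond order. What do O3-C9 and C9-N2 measure at the opening point of the path? 6% of the way along the stretch of the path in which the bonds change, the electronic energy at B3LYP-D3(BJ)/ma-def2-SVP (with p functions on hydrogen) in a conductor-like polarizable continuum model of acetonitrile lies 11.7 kcal/mol above the complex of the two partners; O3-C9 measures 2.40 Å (bond order 0.08), C9-N2 measures 1.67 Å (0.78).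

Along the path the bonds change in one stage.

Where does the transition state lie? The transition state comes at 38% of the stretch of the path in which the bonds change, and judged by how far the bond changes have come, the transition state is early.

The atom to watch next is C9, the one atom that belongs to both changing bonds. What do O3-C9 and C9-N2 measure at the top of the climb? 38% of the way along the stretch of the path in which the bonds change, the electronic energy at B3LYP-D3(BJ)/ma-def2-SVP (with p functions on hydrogen) in a conductor-like polarizable continuum model of acetonitrile lies 19.3 kcal/mol above the complex of the two partners; O3-C9 measures 2.12 Å (bond order 0.31), C9-N2 measures 1.99 Å (0.46).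

How high is the barrier that a chemist has to plan for? The calculation gives the step a barrier that comes to 19.3 kcal/mol above the complex of the two partners, in electronic energy at B3LYP-D3(BJ)/ma-def2-SVP (with p functions on hydrogen) in a conductor-like polarizable continuum model of acetonitrile. Beside it stands a barrier that comes to 23.8 kcal/mol above the complex of the two partners, in electronic energy at ωB97M-V/def2-TZVP//B3LYP-D3(BJ)/ma-def2-SVP (with p functions on hydrogen) in a conductor-like polarizable continuum model of acetonitrile.

Over the top, the same two bonds are the ones to read, with O3 and N2 each still named against C9. What do O3-C9 and C9-N2 measure at the closing point of the stretch? 99% of the way along the stretch of the path in which the bonds change, the electronic energy at B3LYP-D3(BJ)/ma-def2-SVP (with p functions on hydrogen) in a conductor-like polarizable continuum model of acetonitrile lies 8.7 kcal/mol below the complex of the two partners; O3-C9 measures 1.52 Å (bond order 0.88), C9-N2 measures 2.54 Å (0.04).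

At 99% of that stretch the path is not yet at its end: the energy there lies 10.6 kcal/mol above the minimum at the product end of the path. The calculation gives a -19.3 kcal/mol reaction energy between the minima at the two ends of the path, in electronic energy at B3LYP-D3(BJ)/ma-def2-SVP (with p functions on hydrogen) in a conductor-like polarizable continuum model of acetonitrile.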